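`COC(=O)[C:3](S(C)(=O)=O)=[N+:2]=[N-:7].C[C:6]#[CH:8]`

One group separates these two reactions: the substituent on C6 of the alkyne, methyl in `C#CC` and methoxy in `C#COC`. The partner does not change in either case: it is the diazo compound `COC(=O)[C:3](=[N+:2]=[N-:7])S(C)(=O)=O`, with an ester group and a methylsulfonyl group on its carbon C3. The methyl reaction, with its reacting atoms labelled, is drawn as `COC(=O)[C:3](S(C)(=O)=O)=[N+:2]=[N-:7].C[C:6]#[CH:8]>>COC(=O)[C@@:3]1(S(C)(=O)=O)[N:2]=[N:7][CH:8]=[C:6]1C`. The methoxy reaction joins the same labelled atoms and gives `COC(=O)[C@]1(S(C)(=O)=O)N=NC=C1OC`.

I start by reading the drawing. Two bonds form, C3-C6 and N7-C8, and they close a ring of five atoms: C3, N2, N7, C8 and C6. The changed group therefore sits directly on an atom that gains a bond, and C8, the other alkyne carbon, is its neighbour. That leaves three things to ask. Does the swap move the barrier, and in which direction? Does it show up at C3-C6, the bond on the carbon carrying the group, or at N7-C8, the bond one carbon away? And where does each reaction end up?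

Barrier comes first, and one convention covers the energies here: unless the sentence names something else, read every energy as electronic energy at ωB97M-V/def2-TZVP on geometries from B3LYP-D3(BJ)/def2-SVP in the gas phase and every barrier as measured from the separated molecules. For this pair, going from the methyl member to the methoxy member lowers the barrier in electronic energy above the separated molecules at ωB97M-V/def2-TZVP//B3LYP-D3(BJ)/def2-SVP in the gas phase by 1.6 kcal/mol, from 21.8 kcal/mol to 20.2 kcal/mol.

Now to the transition state of each reaction. In the methyl member, the reacting atoms form a ring of five atoms, and the carbonyl group on C3 is s-trans. In the methoxy member, the reacting atoms form a ring of five atoms, and the carbonyl group on C3 is s-trans as well.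

How far has each new bond come at that point? For this question, by bond order is meant the Wiberg bond order in the IAO basis, at B3LYP-D3(BJ)/def2-SVP. The transition state is early in both members. Starting at the carbon that carries the group, with C3-C6 and the overall balance of the two new bonds, the two members are about the same in the mean share of their change in bond order that the two forming bonds have made, the share of its change in bond order that C3-C6 has made and the synchronicity, all at the transition state.

Next is the neighbouring carbon and its new bond to N7. The share of its change in bond order that N7-C8 has made at the transition state of the methyl member, 32%, is larger than that at the transition state of the methoxy member, 25%.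

The step ends at the finished ring, `COC(=O)[C@@:3]1(S(C)(=O)=O)[N:2]=[N:7][CH:8]=[C:6]1C` for the methyl member, where C3-N2 drops to a single bond and C6-C8 drops to a double bond. At that end of the path, the reaction energy in electronic energy between the separate, relaxed molecules of the two sides at ωB97M-V/def2-TZVP//B3LYP-D3(BJ)/def2-SVP in the gas phase for the methoxy member, -56.5 kcal/mol, is lower than that for the methyl member, -48.0 kcal/mol.

How far does the effect on the barrier hang on the method? The barriers from the geometry calculation are there to compare. The barrier in electronic energy above the separated molecules at B3LYP-D3(BJ)/def2-SVP in the gas phase for the methyl member, 15.0 kcal/mol, and that for the methoxy member, 14.4 kcal/mol, are about the same.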